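In `[CH2-:9][N+:2]#[C:1]CC` an ethyl group sits on C1, at one end of the carbon-nitrogen triple bond, and N2 carries the methylene carbon C9. In the ketone `[O:4]=[C:6](C(F)F)C1CC1` the carbonyl carbon C6 bears a difluoromethyl group and a cyclopropyl ring, and the carbonyl oxygen is O4. The whole step, with its labels, is `CC[C:1]#[N+:2][CH2-:9].FC(F)[C:6](C1CC1)=[O:4]>>CC[C:1]1=[N:2][CH2:9][O:4][C@@:6]1(C(F)F)C1CC1`. The step drawn here, read from left to right, is a 1,3-dipolar cycloaddition of a nitrile ylide to a carbonyl group. As drawn, the ylide has a positive formal charge on N2 and a negative one on C9, and the ketone has none. Both charges are gone in the product `CC[C:1]1=[N:2][CH2:9][O:4][C@@:6]1(C(F)F)C1CC1`, a single neutral molecule. Two new bonds stand there: C1-C6 joins the ethyl-bearing carbon of the ylide to the carbonyl carbon, and C9-O4 joins the methylene end to the carbonyl oxygen. C6-O4 drops to a single bond. Between C1 and N2, the triple bond of the ylide is a double bond in the product. No bond is gone outright, and nothing splits off: every atom of the two reactants stands in the product. The atoms C1, N2, C9, O4 and C6 close a five-membered ring with one nitrogen and one oxygen in it. C6 is a stereocentre in the product, drawn as one of its two mirror forms. In this class two molecules become one; the two reaction energies told here are taken between the separate, relaxed molecules of the two sides, as the product side's energy less the reactant side's; a single level serves throughout, B3LYP-D3(BJ)/def2-SVP in the gas phase, for geometries and harmonic frequencies too. In electronic energy the reaction energy is -57.7 kcal/mol, with zero-point energy -52.3 kcal/mol: this step's correction comes to +5.4 kcal/mol. The correction is a change in zero-point energy, the energy that every vibration keeps even at absolute zero: where two molecules join, part of their translation and rotation turns into new vibrations, which add to the product side's zero-point energy. Over 22,029 computed steps of every class in which two molecules become one (up to 28 non-hydrogen atoms), the corrections centre on a median of +4.5 kcal/mol, with four in five between +3.4 kcal/mol and +5.6 kcal/mol; so a step of no known class is estimated by its electronic reaction energy plus 4.5 kcal/mol, with 1.1 kcal/mol as the margin. That margin comes from the classes counted, most of them cycloadditions, and holds less often outside them. Narrowed to this class (51 counted steps) the median correction is +6.0 kcal/mol and four in five fall between +5.6 kcal/mol and +6.6 kcal/mol; the step told here stands under that range. For a further step of the class: add 6.0 kcal/mol to its electronic reaction energy to obtain the one with zero-point energy; margin 0.6 kcal/mol, that range's farthest reach from its median; what the margin covers is the correction's spread, not the error of a reaction energy. The coarser rule, worked on this step, gives -53.2 kcal/mol where the calculation has -52.3 kcal/mol: 0.9 kcal/mol apart, inside the coarser rule's margin of 1.1 kcal/mol. With the class's median instead, -57.7 kcal/mol plus 6.0 kcal/mol makes -51.7 kcal/mol, 0.6 kcal/mol away from the computed -52.3 kcal/mol, inside the class's margin of 0.6 kcal/mol; the nearer estimate is the class's; since the class's margin is the longer side of the class's range, a step beyond the end nearer the median can still lie inside that margin.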